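Let us begin where the forecaster began. It saw the structures, the bonds that change, the level and the medium, and it saw no number from any calculation. We put the same thing on the board: `C=[CH:8][O:3]C.C[CH:4](C)O>>C=[CH:8][C:4](C)(C)O.C[OH:3]`. Partner A is `C[CH:4](C)O`, which bears H4 and C4, and partner B is `C=[CH:8][O:3]C`, which bears O3 and C8.

Reading across the arrow, H4 leaves C4 for O3, and C8 trades O3 for C4. So C4-C8 and H4-O3 form, while C4-H4 and C8-O3 break. C4 carries a hydroxyl and two methyl groups on both sides of the arrow, and the vinyl group simply moves as a unit. At the transition state the reacting atoms form a ring of four atoms.

The forecaster judged the step a four-center exchange between neutral molecules. It reasoned that a carbon-carbon bond had to be built while a carbon-oxygen bond was dismantled in a four-membered arrangement, and it expected that to be costly. It thought the hydroxyl and the two methyl groups on C4 should help only a little. The forecaster assumed a step close to thermoneutral, so it expected a transition state near the middle of the path. It pictured H4 well stretched from C4, and it expected C8-O3 to be lengthened substantially but not yet severed. The forecaster guessed a figure for the barrier and a length for each of these two bonds.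

Now we go to the calculation, and we take the geometry on the board before anything else. We start from C4-H4 measuring 1.10 Å at the reactant end of the path. The calculated structure then has C4-H4 measuring 1.70 Å at the transition state. The forecast of 1.35 Å for C4-H4 is 0.35 Å shorter than the calculated value. Over at O3 we have C8-O3 measuring 1.35 Å at the reactant end of the path and then C8-O3 measuring 1.50 Å at the transition state. The forecast of 1.85 Å for C8-O3 is 0.35 Å longer than the calculated value. The two bonds that form give C4-C8 measuring 2.39 Å and H4-O3 measuring 1.06 Å. At the other end stand C4-C8 measuring 1.51 Å at the product end of the path and H4-O3 measuring 0.98 Å.

How far has each bond come? For that question, by bond order is meant the Wiberg bond order in the IAO basis, by charge the IAO charge, at B3LYP-D3(BJ)/def2-SVP. Looking at the ring, the bond order of C4-H4 at the transition state, 0.13, is smaller than that of C8-O3, 0.80, and the bond order of H4-O3 at the transition state, 0.59, is larger than that of C4-C8, 0.27. On the hydrogen's two bonds, C4-H4 has covered 86% of the way to its product bond order at the transition state, and H4-O3 has covered 74% of the way to its product bond order. On the heavy atoms, C4-C8 has covered 28% of the way to its product bond order, and C8-O3 has covered 28% of the way to its product bond order. The four forming and breaking bonds have made 54% of their change in bond order on average. As for the look of this structure, the blind forecast that the transition state would be central holds: this is a central transition state. The motion across the saddle is a single imaginary frequency of 900i cm-1. Of the stretching of the four forming and breaking bonds in the imaginary mode, C4-H4 makes up 85%.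

What remains is the cost of reaching this structure, and unless something else is named, an energy here is an electronic energy at ωB97M-V/def2-TZVP on geometries from B3LYP-D3(BJ)/def2-SVP in the gas phase, and a barrier is counted from the separated molecules. Splitting the structure into its two partners, we find that the electronic distortion energy of partner B at B3LYP-D3(BJ)/def2-SVP in the gas phase, 15.6 kcal/mol, is smaller than that of partner A, 89.9 kcal/mol. Set against that stands an electronic interaction energy of -13.3 kcal/mol between the two distorted partners at the transition state at B3LYP-D3(BJ)/def2-SVP in the gas phase. Keeping the structures of the saddle point and of the minima on both sides as B3LYP-D3(BJ)/def2-SVP gave them, the barrier in electronic energy above the separated molecules in the gas phase is 92.1 kcal/mol at B3LYP-D3(BJ)/def2-SVP, 97.8 kcal/mol at M06-2X/def2-TZVP and 97.5 kcal/mol at ωB97M-V/def2-TZVP. The blind forecast of 66.0 kcal/mol for the barrier in electronic energy above the separated molecules at ωB97M-V/def2-TZVP//B3LYP-D3(BJ)/def2-SVP in the gas phase lies 31.5 kcal/mol under the calculated value.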